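In `[CH:6]#[N+:4][NH-:2]`, C6 carries one hydrogen and a triple bond to N4, which bears the formal positive charge, while N2 carries one hydrogen and the formal negative charge. In `CC/[CH:8]=[N:7]/C`, an ethyl group sits on C8, a methyl group sits on N7, and these two atoms share a double bond.

The step as drawn is `[CH:6]#[N+:4][NH-:2].CC/[CH:8]=[N:7]/C>>CC[C@@H:8]1[NH:2][N:4]=[CH:6][N:7]1C`. The step drawn here, read from left to right, is a 1,3-dipolar cycloaddition of a nitrile imine to an imine. Two bonds form, C6-N7 and N2-C8, while N4-C6 drops from a triple to a double bond and N7-C8 drops to a single bond. The product, `CC[C@@H:8]1[NH:2][N:4]=[CH:6][N:7]1C`, holds a ring of five atoms, with the ethyl group on C8, the methyl group on N7 and a hydrogen on N2.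

How high is the saddle point between the separated molecules and this ring, and how many numbers can rightly be called its barrier? The convention has to be named before either answer. Unless something else is named, an energy here is an electronic energy at ωB97M-V/def2-TZVP on geometries from B3LYP-D3(BJ)/def2-SVP in the gas phase and a barrier is counted from the separated molecules. The step faces a barrier that comes to 5.9 kcal/mol above the separated molecules, in electronic energy at ωB97M-V/def2-TZVP//B3LYP-D3(BJ)/def2-SVP in the gas phase.

That figure is the bare electronic energy, and the vibrations of the molecules have yet to enter. Zero-point energy is the vibrational energy that a molecule keeps in its lowest vibrational state. With this term in place, the step has a barrier that comes to 7.5 kcal/mol above the separated molecules, in electronic energy with zero-point energy at ωB97M-V/def2-TZVP//B3LYP-D3(BJ)/def2-SVP in the gas phase.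

What does enthalpy make of the same saddle point? Here the calculation arrives at a barrier that comes to 7.0 kcal/mol above the separated molecules, in enthalpy at ωB97M-V/def2-TZVP//B3LYP-D3(BJ)/def2-SVP in the gas phase.

Free energy is the next kind, and it comes in several treatments. In the harmonic treatment, the step shows a barrier that comes to 17.8 kcal/mol above the separated molecules, in free energy (harmonic, 1 atm) at ωB97M-V/def2-TZVP//B3LYP-D3(BJ)/def2-SVP in the gas phase. What does the handling of the low modes do to this? With the low modes after Grimme, the same saddle point stands at a barrier that comes to 18.8 kcal/mol above the separated molecules, in free energy (low modes after Grimme, 1 atm) at ωB97M-V/def2-TZVP//B3LYP-D3(BJ)/def2-SVP in the gas phase.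

One choice is still open, the standard state. Both treatments now come again under the other standard state. The low-mode treatment yields a barrier that comes to 16.9 kcal/mol above the separated molecules, in free energy (low modes after Grimme, 1 M) at ωB97M-V/def2-TZVP//B3LYP-D3(BJ)/def2-SVP in the gas phase. The harmonic treatment yields a barrier that comes to 15.9 kcal/mol above the separated molecules, in free energy (harmonic, 1 M) at ωB97M-V/def2-TZVP//B3LYP-D3(BJ)/def2-SVP in the gas phase.

Where does the step lead once the ring has closed? The step has a reaction energy of -50.6 kcal/mol between the minima at the two ends of the path, in electronic energy at B3LYP-D3(BJ)/def2-SVP in the gas phase. The path shows a reaction energy of -56.9 kcal/mol between the minima at the two ends of the path, in electronic energy at ωB97M-V/def2-TZVP//B3LYP-D3(BJ)/def2-SVP in the gas phase.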